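How far have the bonds of this step come at its saddle point, and how does that compare with the other steps of its class?

Start at the reactant end of the path, where no bond has started to change, and take the reaction as drawn: `C[S:7]C.COc1ccc([C:4](=[O:9])[O:5][OH:8])cc1>>C[S:7](C)=[O:8].COc1ccc([C:4]([OH:9])=[O:5])cc1`. As drawn, from left to right, this step is an oxidation of a sulfide or thiophene at sulfur by a peracid.

Let us look at each partner in turn. On the left stands dimethyl sulfide, `C[S:7]C`. Its sulfur, S7, carries two methyl groups and nothing else, and at this end of the path it has no bond to oxygen. Beside it stands the peracid, `COc1ccc([C:4](=[O:9])[O:5][OH:8])cc1`. Here a benzene ring of six carbons carries a methoxy group and, para to that group, the carbon C4. The ring is thus the neighbour of C4 on one side. C4 has a double bond to O9 and a single bond to O5. O5 is joined by a single bond to O8, and O8 holds the hydrogen H8. The chain of reacting atoms therefore runs from C4 through O5 and O8 to H8, with O9 as the second oxygen on C4.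

Now read across to the products. In dimethyl sulfoxide, `C[S:7](C)=[O:8]`, S7 still has both its methyl groups and now carries O8. The other product is the carboxylic acid `COc1ccc([C:4]([OH:9])=[O:5])cc1`, with its ring and methoxy group as they were. In this acid, O9 holds the former H8 and O5 is the doubly bonded oxygen.

Comparing the two ends gives the account of the step. S7-O8 forms, and O8-O5 breaks, so the sulfur takes the outer oxygen of the peracid chain. O8-H8 breaks and H8-O9 forms, so the hydrogen passes from O8 to O9. At C4, O5-C4 rises to a double bond and C4-O9 drops to a single bond. Two bonds form, two break and two change their order, all in the same step.

At B3LYP-D3(BJ)/def2-SVP in the gas phase: electronic energies, counted from the complex of the two partners; a bond's progress is the share made of its change in Wiberg bond order between the path's two ends. 13.3 kcal/mol up to the saddle point, -45.0 kcal/mol from end to end of the path. The saddle point has S7-O8 at 2.13 Å (bond order 0.46), H8-O9 at 1.65 Å (bond order 0.15), O8-H8 at 1.01 Å (bond order 0.72) and O8-O5 at 1.84 Å (bond order 0.50). The 74 steps of its class, computed alike, have a median of 26% for how far the four forming and breaking bonds have come at the saddle point, and eight of ten lie between 22% and 32%; here it is 28% on the mean: this step lies inside that span. Of these steps the half with a reaction energy of -41.7 kcal/mol or under has its saddle points at a median of 24%, the other half at 28%: in this class the bonds have come less far at the saddle points of the more downhill steps; this step is of the more downhill half. Over 116 classes computed alike the classes' saddle points lie at a median of 27% in the most downhill third of the classes, by their median reaction energies (-107.7 kcal/mol to -31.9 kcal/mol), of 40% in the middle third and of 51% in the third at the uphill end (-6.0 kcal/mol to +37.8 kcal/mol); this step's class, at -41.7 kcal/mol, stands in the first third; for related steps textbooks know this direction, the more downhill the earlier the saddle point, as the Hammond postulate. In this step's class the bonds have come within 6 points of the class's median in eight of ten or more of the steps: so much to allow for on a next step of the class; less far the more downhill that next step is. Oxidised sulfur needs a larger basis than def2-SVP. This step's reaction energy is better taken from ωB97M-V/def2-TZVP, which on the same geometries gives -55.3 kcal/mol. At ωB97M-V/def2-TZVP the median reaction energy for this step's class would be about -52 kcal/mol in place of -41.7 kcal/mol.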